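Look at what sits around the sulfur in this drawing: `COC(OC)[C:2]1=[CH:1][CH2:8][S:6](=O)(=O)[C:5]1(C)C>>COC(OC)[C:2]([CH:1]=[CH2:8])=[C:5](C)C.O=[S:6]=O`. The drawn reactant is a five-membered ring. S6 carries two oxygens and is bonded to C5 and C8. C5 bears two methyl groups, and C8 is a methylene. C2, next to C5, bears the dimethoxymethyl group, and C1 holds one hydrogen.

As drawn, from left to right, this step is a cheletropic loss of sulfur dioxide from a 3-sulfolene to a diene.

What has to change? Two bonds break, C8-S6 and C5-S6. C8-C1 rises to a double bond, C2-C5 rises to a double bond, and C1-C2 drops to a single bond. So here are your questions: how far has each breaking bond stretched at the transition state, how much of each remains there, and where does that point lie between reactant and product?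

Start from the ring itself, where the calculation has C8-S6 at 1.84 Å at the reactant end of the path and C5-S6 at 1.88 Å. Next you meet lengths of 2.35 Å for C8-S6 and 2.41 Å for C5-S6 at the transition state.

How much bonding remains? For this question, the charges are IAO charges and the bond orders are of Wiberg's kind, in the IAO basis, at B3LYP-D3(BJ)/def2-SVP. The stretched bonds show a C8-S6 bond order of 0.33 at the transition state and a C5-S6 bond order of 0.28. How far along is each? C8-S6 has covered 57% of the way to its product bond order, and C5-S6 has covered 63% of the way to its product bond order. The two breaking bonds have made 60% of their change in bond order on average.

And the carbon framework? In the same structure you find a C8-C1 bond order of 1.39, a C2-C5 bond order of 1.31 and a C1-C2 bond order of 1.47.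

What of the charge on the sulfur? Here you read 1.88 e on S6 at the reactant end of the path, and then 1.46 e on S6 at the transition state.

Where does the transition state lie? The transition state is late. Does anything stand between the two ends of the path? The path runs in one stage, with a synchronicity of 0.94 at the transition state.

Now, how high is the climb, and where does the step end? For the energies, unless the sentence names something else, read every energy as electronic energy at ωB97M-V/def2-TZVP on geometries from B3LYP-D3(BJ)/def2-SVP in the gas phase and every barrier as measured from the minimum at the reactant end of the path. The calculation puts the step at a 38.2 kcal/mol barrier in electronic energy above the minimum at the reactant end of the path at ωB97M-V/def2-TZVP//B3LYP-D3(BJ)/def2-SVP in the gas phase. At the close of the path you have a reaction energy that comes to 16.9 kcal/mol in electronic energy between the minima at the two ends of the path at ωB97M-V/def2-TZVP//B3LYP-D3(BJ)/def2-SVP in the gas phase.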